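The bonds to be made and broken are read from the drawn reaction, `COC(=O)[CH:1]=[N+:3]=[N-:6].[CH2:4]=[S:9]>>COC(=O)[C@@H:1]1[N:3]=[N:6][CH2:4][S:9]1`. Two bonds form, C1-S9 and N6-C4, and neither partner loses a bond outright. C1-N3 drops to a single bond. S9-C4 drops to a single bond. C1 carries the ester group and one hydrogen, and in the product it stands in a ring of five atoms with N3, N6, C4 and S9. The step drawn here, read from left to right, is a 1,3-dipolar cycloaddition of a diazo compound to a thiocarbonyl group. At the saddle point the reacting atoms form a ring of five atoms, and the non-reacting carbonyl group on C1 is s-cis, its oxygen on the same side of its bond to C1 as the double bond C1-N3. Several questions remain open for this one saddle point. How high does it lie? In which kind of energy is that height quoted, and from which zero is it counted?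

What follows is electronic energy at ωB97M-V/def2-TZVP on geometries from B3LYP-D3(BJ)/def2-SVP in the gas phase wherever nothing else is named, with each barrier counted from the separated molecules. In these terms the calculation gives a 5.0 kcal/mol barrier in electronic energy above the separated molecules at ωB97M-V/def2-TZVP//B3LYP-D3(BJ)/def2-SVP in the gas phase. Zero-point energy is the next term to enter. Going from electronic energy to electronic energy with zero-point energy at B3LYP-D3(BJ)/def2-SVP in the gas phase raises the barrier, counted from the separated molecules, by 1.9 kcal/mol. The barrier of this kind comes out as a 6.9 kcal/mol barrier in electronic energy with zero-point energy above the separated molecules at ωB97M-V/def2-TZVP//B3LYP-D3(BJ)/def2-SVP in the gas phase. Passing to enthalpy, the step shows a 6.0 kcal/mol barrier in enthalpy above the separated molecules at ωB97M-V/def2-TZVP//B3LYP-D3(BJ)/def2-SVP in the gas phase. Free energy is the next kind, first in its harmonic form. Here the saddle point stands at an 18.2 kcal/mol barrier in free energy (harmonic, 1 atm) above the separated molecules at ωB97M-V/def2-TZVP//B3LYP-D3(BJ)/def2-SVP in the gas phase. Going from electronic energy to free energy (harmonic, 1 atm) at B3LYP-D3(BJ)/def2-SVP in the gas phase raises the barrier, counted from the separated molecules, by 13.2 kcal/mol. The low modes can be treated after Grimme, and that treatment gives an 18.6 kcal/mol barrier in free energy (low modes after Grimme, 1 atm) above the separated molecules at ωB97M-V/def2-TZVP//B3LYP-D3(BJ)/def2-SVP in the gas phase. The standard state of a free energy for dissolved species is the reference concentration at which each species is counted. On the molar scale the harmonic treatment gives a 16.3 kcal/mol barrier in free energy (harmonic, 1 M) above the separated molecules at ωB97M-V/def2-TZVP//B3LYP-D3(BJ)/def2-SVP in the gas phase. The Grimme treatment on the same scale gives a 16.7 kcal/mol barrier in free energy (low modes after Grimme, 1 M) above the separated molecules at ωB97M-V/def2-TZVP//B3LYP-D3(BJ)/def2-SVP in the gas phase.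

Every number so far has the separated molecules as its zero. The second zero is the complex that the two partners form, the minimum at the reactant end of the path. Counted from that complex, the calculation has a 9.8 kcal/mol barrier in electronic energy above the complex of the two partners at ωB97M-V/def2-TZVP//B3LYP-D3(BJ)/def2-SVP in the gas phase. On the molar scale the same count brings a 13.6 kcal/mol barrier in free energy (harmonic, 1 M) above the complex of the two partners at ωB97M-V/def2-TZVP//B3LYP-D3(BJ)/def2-SVP in the gas phase. Counted from the complex of the two partners the barrier in electronic energy at B3LYP-D3(BJ)/def2-SVP in the gas phase is 7.2 kcal/mol higher than counted from the separated molecules. One caution: in a basis of this size each partner borrows the other's basis functions once the two are close, which lowers the complex and the transition state by a few kcal/mol against the separated molecules (basis-set superposition).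

Where does the step lead? The path has a reaction energy of -20.6 kcal/mol in electronic energy between the minima at the two ends of the path at B3LYP-D3(BJ)/def2-SVP in the gas phase. The step has a reaction energy of -28.1 kcal/mol in electronic energy between the minima at the two ends of the path at ωB97M-V/def2-TZVP//B3LYP-D3(BJ)/def2-SVP in the gas phase.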